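The ring in `CC(C)O[C:4]1=[CH:9][C@@H:3]([B:2]2OCCO2)[CH:5]=[CH:8]1>>CC(C)O[C:4]1=[CH:8][C@H:5]([B:2]2OCCO2)[CH:3]=[CH:9]1` carries two groups: an isopropoxy group on C4 and a boryl group on C3, joined through B2. The boryl group has its boron in a five-membered ring with two oxygen atoms. C3 is the saturated ring carbon, with one hydrogen beside B2. Its two ring neighbours are C5 and C9. C9 lies between C3 and C4, and C8 lies between C4 and C5. C4 is an alkene carbon on both sides of the arrow.

Reading across the arrow, B2-C5 forms and B2-C3 breaks. C3-C9 rises to a double bond, and C8-C4 rises to a double bond. C5-C8 drops to a single bond, and C4-C9 drops to a single bond.

As drawn, from left to right, this step is a [1,5]-sigmatropic shift of a boryl group around a cyclopentadiene ring.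

The two sides of this step are mirror images of one molecule, which a drawing without stereo marks does not show: the step is degenerate.

The forecaster reasoned that the empty p orbital on boron would let it bridge C3 and C5. The forecaster argued that the two oxygen atoms on boron would temper that orbital and loosen the bridge. That should lift the barrier somewhat over that of a bare boryl group. The forecaster pictured the boron swinging over a ring of carbons that would stay nearly still. The barrier should then be closer to a conformational change than to a bond-breaking process. The forecaster expected the two partial bonds to boron to have comparable lengths at the saddle point, and it reasoned that the loss at C3 and the gain at C5 would run in step. The forecaster assumed that the two ends of the path would lie close in energy, and it reasoned that the transition state would sit midway. A single bridged saddle should give one continuous stage with no intermediate.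

Now the path. Unless something else is named, barriers are counted from the minimum at the reactant end of the path and given in electronic energy, in the gas phase, at B3LYP-D3(BJ)/def2-SVP. The bond orders are of Wiberg's kind, in the IAO basis and the charges are IAO charges.

On the climb, the atoms to watch are B2, C3 and C5: the point at 1% of the stretch of the path in which the bonds change has an electronic energy at B3LYP-D3(BJ)/def2-SVP in the gas phase of 2.5 kcal/mol above the minimum at the reactant end of the path, with 2.26 Å for B2-C5 (bond order 0.11), 1.58 Å for B2-C3 (0.87).

Where does the transition state lie? The transition state is reached at 53% of the stretch of the path in which the bonds change.

For the height of that saddle point, the calculation gives a 16.2 kcal/mol barrier at ωB97M-V/def2-TZVP//B3LYP-D3(BJ)/def2-SVP in the gas phase, in electronic energy, above the minimum at the reactant end of the path. The path's own figure is a 15.3 kcal/mol barrier at B3LYP-D3(BJ)/def2-SVP in the gas phase, in electronic energy, above the minimum at the reactant end of the path. The blind forecast of 8.0 kcal/mol for the barrier in electronic energy above the minimum at the reactant end of the path at B3LYP-D3(BJ)/def2-SVP in the gas phase turned out 7.3 kcal/mol too low.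

How far have the bonds come at the saddle point? The blind forecast that the transition state would be central holds: early or late is judged here by the bond orders: on average the two forming and breaking bonds have come 54% of their way at the transition state (early under 40%, late over 60%), which makes it central; the place on the way, in per cent of the stretch, is a second measure.

Do the two bonds at boron change in step? B2-C5 reaches half of its change at 49% of the stretch of the path in which the bonds change, and B2-C3 reaches half of its change at 54% of that stretch. The blind forecast that the two bonds would change together along the path is left without a verdict here.

The forecast that the path would run in one stage holds: the path has a single stage.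

Beyond the saddle point, the bonds to look at are still B2-C5 and B2-C3: the point at 97% of the stretch of the path in which the bonds change has an electronic energy at B3LYP-D3(BJ)/def2-SVP in the gas phase of 5.7 kcal/mol above the minimum at the reactant end of the path, with 1.59 Å for B2-C5 (bond order 0.85), 2.23 Å for B2-C3 (0.12).

The point at 97% of that stretch is not the path's end: its energy stands 3.2 kcal/mol above the minimum at the product end of the path.

The step comes out with a 2.5 kcal/mol reaction energy at B3LYP-D3(BJ)/def2-SVP in the gas phase, in electronic energy, between the minima at the two ends of the path.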